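What did the forecaster have to go on? It had the drawn structures, the list of bonds that change, and the question. It had no number of any kind. The starting molecule is `N#C[C@H](O)CN`, and with its labels the step is `N#C[C@H:6]([OH:9])[CH2:8][NH2:5]>>N#C[CH:6]=[O:9].[H][H].[NH:5]=[CH2:8]`. C6 carries the cyano group and the hydroxyl oxygen O9. Next to it stands the methylene carbon C8, which bears the amino nitrogen N5. Three fragments leave: `N#C[CH:6]=[O:9]`, `[CH2:8]=[NH:5]` and `[H][H]`. O9-H9 breaks, N5-H5 breaks, C8-C6 breaks, and H5-H9 forms. The atoms H9, O9, C6, C8, N5 and H5 make up a ring of six.

How high would somebody without a computer put the barrier? The forecaster reasoned that a carbon-carbon bond and two bonds from a heteroatom to hydrogen would have to give way at once, and that the new pi bonds would pay back only toward the end. It expected the ring of six to be kinder than a ring of four would be. The forecaster judged that the cyano group and the amino nitrogen would help only slightly. From all this it guessed a barrier above ordinary pericyclic values but short of prohibitive.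

Where on the path would the saddle point lie? The forecaster assumed an energy cost overall, and it concluded that the transition state should therefore look like the products. Which of the two bonds to hydrogen would be the more stretched? The forecaster thought the N-H bond the weaker of the two, so it expected N5-H5 to be stretched further than O9-H9.

Now the calculation. What has to be known before any energy is the geometry. At the start the calculation gives an N5-H5 distance of 1.02 Å at the reactant end of the path, an O9-H9 distance of 0.98 Å and a C8-C6 distance of 1.55 Å. At the saddle point it gives 0.94 Å for H5-H9 and 1.38 Å for N5-H5 and 2.41 Å for C8-C6 and 1.40 Å for O9-H9 at the transition state. The guess that N5-H5 would be the more stretched does not hold: the calculation finds O9-H9 stretched slightly further. For the hydrogen molecule that finally departs it gives an H5-H9 distance of 0.76 Å at the product end of the path.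

Lengths alone do not say how much of each bond remains. For that a second measure is needed: by bond order is meant the Wiberg bond order in the IAO basis, by charge the IAO charge, at B3LYP-D3(BJ)/def2-SVP. For the carbon-carbon bond the calculation finds that C8-C6 stands at 74% of its change in bond order at the transition state. For the new bond between the hydrogens it finds that H5-H9 stands at 46% of its change in bond order, and C8-C6 is further along than H5-H9 at the transition state. Of the two bonds to hydrogen, N5-H5 stands at 57% of its change in bond order at the transition state and O9-H9 stands at 60% of its change in bond order. Do these two part company along the way? By the calculation, along the path O9-H9 and N5-H5 change together, and along the path the bonds change in one stage. Over the whole ring, the four forming and breaking bonds have made 59% of their change in bond order on average at the transition state. The two bonds that gain double-bond character in the drawing can be asked about as well: the calculation gives a bond order of 1.64 for N5-C8 and a bond order of 1.53 for C6-O9.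

Do the two hydrogens still carry their positive charge when they meet? The calculation gives 0.34 e on H9 at the reactant end of the path and 0.25 e on H5. At the saddle point it gives 0.08 e on H9 at the transition state and 0.08 e on H5.

Then the energies, and with them a convention: the level is ωB97M-V/def2-TZVP//B3LYP-D3(BJ)/def2-SVP in the gas phase and the energies are given in electronic energy, unless something else is named; a barrier is counted from the minimum at the reactant end of the path. How much does the answer depend on the functional? The calculation finds that on this one geometry the barrier in electronic energy above the minimum at the reactant end of the path in the gas phase comes to 85.3 kcal/mol at B3LYP-D3(BJ)/def2-SVP, 98.5 kcal/mol at M06-2X/def2-TZVP and 98.7 kcal/mol at ωB97M-V/def2-TZVP. For the step from end to end it gives a reaction energy of 51.9 kcal/mol in electronic energy between the minima at the two ends of the path at ωB97M-V/def2-TZVP//B3LYP-D3(BJ)/def2-SVP in the gas phase.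

That leaves the guesses, one at a time. On the height: the blind forecast of 60.0 kcal/mol for the barrier in electronic energy above the minimum at the reactant end of the path at ωB97M-V/def2-TZVP//B3LYP-D3(BJ)/def2-SVP in the gas phase came out 38.7 kcal/mol too low. On the nitrogen side of the ring, the blind forecast of 1.40 Å for N5-H5 at the transition state came out 0.02 Å too long, which counts as a hit. On the oxygen side, the forecast of 1.30 Å for O9-H9 came out 0.10 Å too short, which counts as a hit. On the place of the saddle point along the path, the blind forecast that the transition state would be late does not hold: the saddle point is central.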